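`COc1cccc([N:3]=[N+:8]=[N-:1])c1.C[C:4]#[C:9]Br`

Which bonds have to be made and broken among N3, N8, N1, C4 and C9 in this step, `COc1cccc([N:3]=[N+:8]=[N-:1])c1.C[C:4]#[C:9]Br>>COc1cccc(-[n:3]2[n:8][n:1][c:4](C)[c:9]2Br)c1`?

The step drawn here, read from left to right, is a 1,3-dipolar cycloaddition of an azide to an alkyne.

What are the two molecules on the left? The azide is a benzene ring with a methoxy group and, meta to that group, the chain N3, N8, N1, joined to the ring through N3. As drawn, N8 carries a formal positive charge and N1 a formal negative charge. The alkyne is a chain of three carbon atoms, with a methyl group on C4, a bromine atom on C9 and a triple bond between C4 and C9.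

What stands on the right? There is one molecule, a triazole: a five-membered ring of three nitrogen atoms and two carbon atoms, drawn with no formal charge. The ring runs N3, N8, N1, C4, C9 and closes back onto N3.

Which bonds are new? Two bonds form. N3-C9 joins the nitrogen that bears the aryl ring to the carbon that bears bromine, and N1-C4 joins the end nitrogen of the azide to the carbon that bears the methyl group.

Which bonds are gone? No pair of bonded atoms comes apart. The triple bond between C4 and C9 is gone, and C4-C9 is now a bond of the new ring. The drawn double bonds of the azide are gone too, and N3-N8 and N8-N1 are ring bonds as well.

What sits at the reacting atoms in the product? The aryl ring stands on N3, the bromine atom on the neighbouring ring carbon C9, and the methyl group on C4, the ring carbon next to N1.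

A reaction energy is the difference between the separate, relaxed molecules of the two sides; electronic energies in the gas phase are used throughout; only the level of the energy changes: the geometries are those of B3LYP-D3(BJ)/def2-SVP. At B3LYP-D3(BJ)/def2-SVP this step's reaction energy is -71.0 kcal/mol; at B3LYP-D3(BJ)/def2-TZVP it is -64.4 kcal/mol, a shift of +6.6 kcal/mol. Over 427 counted steps of this class, the median shift is +8.2 kcal/mol, with eight of ten between +7.1 kcal/mol and +9.3 kcal/mol; this step, one of those counted, lies under that span. On a further step of the class, the reaction energy at B3LYP-D3(BJ)/def2-TZVP is estimated as the one at B3LYP-D3(BJ)/def2-SVP plus 8.2 kcal/mol, usually to within 1.1 kcal/mol, that span's farthest reach from its median; what the margin covers is the shift's spread among the counted steps, not the error of either level. This step by the rule: -71.0 kcal/mol plus 8.2 kcal/mol comes to -62.8 kcal/mol, against -64.4 kcal/mol at B3LYP-D3(BJ)/def2-TZVP; 1.6 kcal/mol apart, outside the margin.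

How often such an estimate holds was counted on some computed cases of the class; for further cases it may hold less often.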